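`[H]/N=[C:2](/N)[N:1](N)[C-:7]=[NH2+:4]`

Let us begin with the bonds. One bond has to be made, C7-C2, and one bond has to be broken, C2-N1. Put the reactant `[H]/N=[C:2](/N)[N:1](N)[C-:7]=[NH2+:4]` beside the product `[H]/N=[C:2](N)\[C:7](=[N:1]\N)[NH2:4]` and you can read the rest off the drawings. In the reactant, N1 carries three neighbours: C2, an amino group and C7. C7 bears the formal negative charge and is drawn with a double bond to N4, which bears the formal positive charge. What happens to C2? It leaves N1 and ends up on the neighbouring atom C7, with its imino and amino groups still attached. And in the product both formal charges are gone. C7-N4 drops to a single bond, while C7-N1 rises to a double bond.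

Which atoms are involved at the saddle point? C2, N1 and C7 form a three-membered ring there, and the changing bond C7-N4 lies outside that ring.

The saddle point and the minima on both sides of it were optimised at B3LYP-D3(BJ)/def2-SVP, and every other level you meet below is a single point on those geometries. Two questions are open. How high is the barrier for this shift of C2? And by how much does the number differ when another level is put on the same set of geometries?

A convention comes before any energy: unless something else is named, an energy here is an electronic energy at B3LYP-D3(BJ)/def2-SVP in the gas phase, and a barrier is counted from the minimum at the reactant end of the path.

Now the barriers: on the geometries optimised at B3LYP-D3(BJ)/def2-SVP, the saddle point's and those of the minima on both sides, the barrier in electronic energy above the minimum at the reactant end of the path in the gas phase comes to 44.8 kcal/mol at B3LYP-D3(BJ)/def2-SVP, 44.6 kcal/mol at B3LYP/def2-SVP and 44.4 kcal/mol at ωB97M-V/def2-TZVP.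

What about the reaction energies? At the geometry's own level the calculation finds a reaction energy of -22.5 kcal/mol in electronic energy between the minima at the two ends of the path at B3LYP-D3(BJ)/def2-SVP in the gas phase. Next you have a reaction energy of -22.5 kcal/mol in electronic energy between the minima at the two ends of the path at B3LYP/def2-SVP//B3LYP-D3(BJ)/def2-SVP in the gas phase. The third level yields a reaction energy of -22.2 kcal/mol in electronic energy between the minima at the two ends of the path at ωB97M-V/def2-TZVP//B3LYP-D3(BJ)/def2-SVP in the gas phase.

That leaves the shifts against the geometry's own level, taken in the same order. For the second level, in electronic energy in the gas phase, the change from B3LYP-D3(BJ)/def2-SVP to B3LYP/def2-SVP//B3LYP-D3(BJ)/def2-SVP moves the barrier, counted from the minimum at the reactant end of the path, by 0.1 kcal/mol, which counts as about the same. For the third level, in electronic energy in the gas phase, the change from B3LYP-D3(BJ)/def2-SVP to ωB97M-V/def2-TZVP//B3LYP-D3(BJ)/def2-SVP moves the barrier, counted from the minimum at the reactant end of the path, by 0.4 kcal/mol, which counts as about the same.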